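Follow the step `N[CH:3]([C:7](=O)O)[CH2:1][OH:2]>>N[CH:3]([OH:2])[CH2:1][C:7](=O)O` along its path, and state which bonds change, where the transition state lies, how the changes are ordered and how high the barrier is.

At the reactant end of the path stands `N[CH:3]([C:7](=O)O)[CH2:1][OH:2]`. C3 carries the amino group, the carboxyl carbon C7 and the methylene carbon C1. C1 carries the hydroxyl oxygen O2. C7 carries its own carbonyl oxygen and hydroxyl oxygen, and both stay on it. At the other end stands `N[CH:3]([OH:2])[CH2:1][C:7](=O)O`. There C3 carries the amino group, O2 and C1, while C1 carries C7. The hydroxyl oxygen and the carboxyl group have changed places between the two carbons C1 and C3, which stay bonded to each other. Reading the two structures side by side gives the list of changes: C3-C7 breaks, C1-O2 breaks, C1-C7 forms and C3-O2 forms. Two bonds break and two new bonds form, and all four belong to the same step. At the transition state the reacting atoms C1, C7, C3 and O2 form a ring of four atoms.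

For the path itself, unless something else is named, an energy here is an electronic energy at B3LYP-D3(BJ)/def2-SVP in the gas phase, and a barrier is counted from the minimum at the reactant end of the path. Charges are IAO charges and bond orders are Wiberg bond orders in the IAO basis. The path has a single stage. The pairs to read on the path are C3-C7 and C1-O2, the bonds that break, then C1-C7 and C3-O2, the new bonds. 3% into the stretch of the path in which the bonds change, the electronic energy at B3LYP-D3(BJ)/def2-SVP in the gas phase stands at 26.2 kcal/mol above the minimum at the reactant end of the path; C1-C7 is 2.53 Å long (bond order 0.01), C3-O2 is 2.48 Å long (0.04), C3-C7 is 1.84 Å long (0.75), C1-O2 is 1.41 Å long (0.99).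

Do the four bonds change together or one after the other? Along the path C3-C7 changes before C1-C7, along the path C3-O2 lags behind C3-C7, and along the path C3-O2 lags behind C1-O2. For the two bonds that break, C3-C7 reaches half of its change at 32% of the stretch of the path in which the bonds change, and C1-O2 reaches half of its change at 50% of that stretch. For the two new bonds, C1-C7 reaches half of its change at 59% of that stretch, and C3-O2 reaches half of its change at 71% of that stretch.

Where does the transition state lie? The transition state comes at 54% of that stretch. The four forming and breaking bonds have made 51% of their change in bond order at the transition state, on average: by that measure (under 40% early, over 60% late) it is central; where it lies on the way, in per cent of the stretch, is another measure.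

Which bonds have come further there? At the transition state, C3-C7 is further along than C1-C7, and C1-O2 is further along than C3-O2 at the transition state.

The next point again shows all four of C3-C7, C1-O2, C1-C7 and C3-O2. 51% into the stretch of the path in which the bonds change, the electronic energy at B3LYP-D3(BJ)/def2-SVP in the gas phase stands at 92.8 kcal/mol above the minimum at the reactant end of the path; C1-C7 is 2.15 Å long (bond order 0.29), C3-O2 is 2.20 Å long (0.16), C3-C7 is 2.39 Å long (0.18), C1-O2 is 1.83 Å long (0.49). The point at 51% of that stretch is not the path's end: its energy stands 97.2 kcal/mol above the minimum at the product end of the path. The step comes with a -4.4 kcal/mol reaction energy in electronic energy between the minima at the two ends of the path at B3LYP-D3(BJ)/def2-SVP in the gas phase.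

How high is the barrier? The calculation gives a barrier in electronic energy above the minimum at the reactant end of the path at B3LYP-D3(BJ)/def2-SVP in the gas phase that comes to 93.5 kcal/mol. Beside it stands a barrier in electronic energy above the minimum at the reactant end of the path at ωB97M-V/def2-TZVP//B3LYP-D3(BJ)/def2-SVP in the gas phase that comes to 95.2 kcal/mol.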